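`C1C[N+:3]([O-:8])=[CH:6]C1.COC[C:4]#[N:7]`

One group is changed and nothing else: the substituent on C4, the carbon of the cyano group, is methoxymethyl in one member and trifluoromethyl in the other. The methoxymethyl member is drawn as `C1C[N+:3]([O-:8])=[CH:6]C1.COC[C:4]#[N:7]>>COC[C:4]1=[N:7][C@H:6]2CCC[N:3]2[O:8]1`, and the trifluoromethyl member as `C1C[N+:3]([O-:8])=[CH:6]C1.FC(F)(F)[C:4]#[N:7]>>FC(F)(F)[C:4]1=[N:7][C@@H:6]2CCC[N:3]2[O:8]1`. The changed group sits directly on an atom that gains a bond: O8-C4 forms at C4, and C6-N7 forms at the nitrogen of the same cyano group. Three things have to be known before anything is claimed. How high is each barrier, what happens at each of the two new bonds, and where does each step end?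

Energies need a convention: energies are given in electronic energy at ωB97M-V/def2-TZVP//B3LYP-D3(BJ)/def2-SVP in the gas phase, unless something else is named, and a barrier is counted from the separated molecules. In the calculation, going from the methoxymethyl member to the trifluoromethyl member lowers the barrier in electronic energy above the separated molecules at ωB97M-V/def2-TZVP//B3LYP-D3(BJ)/def2-SVP in the gas phase by 7.5 kcal/mol, from 9.3 kcal/mol to 1.8 kcal/mol. A sceptic asks how much of that hangs on the method. What does the level used for the geometries give for the same pair? There, the barrier in electronic energy above the separated molecules at B3LYP-D3(BJ)/def2-SVP in the gas phase for the trifluoromethyl member, -0.1 kcal/mol, is lower than that for the methoxymethyl member, 6.5 kcal/mol.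

Barriers leave the saddle points themselves unseen. The group stands on C4. The bond to ask about is O8-C4. How long is it at each transition state? O8-C4 at the transition state of the methoxymethyl member, 1.85 Å, is longer than that bond at the transition state of the trifluoromethyl member, 1.76 Å. A distance is one measure; what does the bond order say? The bond orders are of Wiberg's kind, in the IAO basis, at B3LYP-D3(BJ)/def2-SVP. For this bond, the share of its change in bond order that O8-C4 has made at the transition state of the methoxymethyl member, 42%, and that at the transition state of the trifluoromethyl member, 45%, are about the same.

The same two questions go to C6-N7. C6-N7 at the transition state of the trifluoromethyl member, 2.18 Å, is longer than that bond at the transition state of the methoxymethyl member, 2.04 Å, and the share of its change in bond order that C6-N7 has made at the transition state of the methoxymethyl member, 39%, is larger than that at the transition state of the trifluoromethyl member, 31%. How do the two new bonds stand to each other in the methoxymethyl member? The calculation finds that at the transition state of the methoxymethyl member, O8-C4 and C6-N7 are about equally far along. Where on the path does each transition state lie? Here the transition state of the methoxymethyl member is central, and the transition state of the trifluoromethyl member is early.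

What remains is the end of the step, with the new ring closed. For the two products, the reaction energy in electronic energy between the separate, relaxed molecules of the two sides at ωB97M-V/def2-TZVP//B3LYP-D3(BJ)/def2-SVP in the gas phase for the methoxymethyl member, -29.1 kcal/mol, is higher than that for the trifluoromethyl member, -35.3 kcal/mol.

Does the O8-C4 distance at the transition state go along with the barrier here?

In this pair the lower barrier in electronic energy above the separated molecules at ωB97M-V/def2-TZVP//B3LYP-D3(BJ)/def2-SVP in the gas phase goes with the shorter O8-C4 distance at the transition state.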